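`COC(=O)C[C:9]#[N+:2][S-:1].c1cc([CH:7]=[CH2:4])co1>>COC(=O)C[C:9]1=[N:2][S:1][CH2:4][C@@H:7]1c1ccoc1`

`COC(=O)C[C:9]#[N+:2][S-:1].CS[CH:7]=[CH2:4]>>COC(=O)C[C:9]1=[N:2][S:1][CH2:4][C@@H:7]1SC`

One class holds both reactions shown: taken from left to right as drawn, either one is a 1,3-dipolar cycloaddition of a nitrile sulfide to an alkene.

The 3-furyl member and the methylthio member start from one and the same nitrile sulfide, a chain of C9, N2 and S1 with a formal positive charge on N2 and a formal negative charge on S1; C9 carries a methylene group that bears the methyl ester. The other molecule on the left-hand side is in each case an alkene with the double bond C7-C4: C4 is a terminal methylene carbon, and C7 carries one hydrogen and the group that varies. The right-hand side of each reaction is a single molecule with a five-membered ring of C9, N2, S1, C4 and C7. Two new bonds close this ring: C9-C7 forms, and S1-C4 forms. No bond breaks as drawn. C7-C4 drops to a single bond. C9-N2, a triple bond on the left-hand side, is a double bond in the ring, and the formal charges on N2 and S1 are gone. The one group that is changed stands on C7. In the 3-furyl member it is a furan ring, bonded to C7 through a ring carbon; in the methylthio member it is bonded to C7 through its sulfur atom, which carries a methyl group. On the left-hand side this group sits on an alkene carbon, on the right-hand side on a ring carbon bonded to C9 and C4: on each side, directly on an atom whose bonds change.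

Right-hand side less left-hand side, taken between the separate, relaxed molecules of the two sides: that is either member's reaction energy; what is compared throughout is the electronic reaction energy in the gas phase; lower means more negative or less positive, and a lower member is named only where the two differ by more than 1.0 kcal/mol; the four numbers rest on the structures optimised at B3LYP-D3(BJ)/def2-SVP. For the reaction energy at B3LYP-D3(BJ)/def2-SVP the calculation returns -45.6 kcal/mol for the 3-furyl member and -48.6 kcal/mol for the methylthio member; the methylthio member's reaction energy is the lower of the two, by 3.0 kcal/mol. At B3LYP-D3(BJ)/def2-TZVP the 3-furyl member shows a reaction energy of -42.1 kcal/mol, the methylthio member one of -44.5 kcal/mol, so that the methylthio member lies 2.4 kcal/mol lower. The methylthio member's reaction energy less the 3-furyl member's equals the energy of an exchange on paper, in which the methylthio member's reaction runs forwards and the 3-furyl member's backwards. The shifts from B3LYP-D3(BJ)/def2-SVP to B3LYP-D3(BJ)/def2-TZVP are +3.5 kcal/mol (the 3-furyl member) and +4.1 kcal/mol (the methylthio member); with its sign, the difference is -3.0 kcal/mol before and -2.4 kcal/mol after the change, 0.6 kcal/mol apart. From 621 reactions of this class 1,131 pairs were formed and counted: 0.5 kcal/mol is the median size of a difference's change, 3.6 kcal/mol that of a reaction energy's shift; in eight pairs out of ten the change is 1.1 kcal/mol or less; a lower member is named at B3LYP-D3(BJ)/def2-SVP in 879 pairs; at B3LYP-D3(BJ)/def2-TZVP that member stays lower in 820, gives way in none, and the call is too close in 59; this pair was itself counted. In the case of one more pair from this class, take the difference as it stands at B3LYP-D3(BJ)/def2-SVP and use that value at B3LYP-D3(BJ)/def2-TZVP: eight pairs out of ten stay within 1.1 kcal/mol; the lower member stays the lower in 820 of 879 pairs that can be ranked; single reaction energies are shifted at least twice as much, 3.6 kcal/mol against 0.5 kcal/mol in the median; whether either level is right in itself, these counts do not say. Carried over unchanged, this pair's difference would be off by 0.6 kcal/mol, within the 1.1 kcal/mol allowed; at B3LYP-D3(BJ)/def2-SVP as at B3LYP-D3(BJ)/def2-TZVP, the lower reaction energy belongs to the methylthio member.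

How often such an estimate holds was counted on some computed cases of the class; for further cases it may hold less often.

B3LYP-D3(BJ)/def2-TZVP puts the reaction energies too high: on the same geometries ωB97M-V/def2-TZVP gives -53.4 kcal/mol for the 3-furyl member and -54.7 kcal/mol for the methylthio member.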